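`COc1ccccc1[C:1]1=[C:5](C)[CH2:7][S@:9](=O)[O:2][CH2:6]1`

C7-S9 and C6-O2 are the two bonds that have to break in `COc1ccccc1[C:1]1=[C:5](C)[CH2:7][S@:9](=O)[O:2][CH2:6]1>>COc1ccccc1[C:1]([C:5](C)=[CH2:7])=[CH2:6].O=[S:9]=[O:2]`. As drawn, from left to right, this step is a retro-hetero-Diels-Alder loss of sulfur dioxide from a sultine to a diene. Then the bond orders: C7-C5 rises to a double bond, C1-C6 rises to a double bond, O2-S9 rises to a double bond, and C5-C1 drops to a single bond. Every pair of atoms in that list is already bonded in the reactant, so the list of new connections is empty.

The reactant `COc1ccccc1[C:1]1=[C:5](C)[CH2:7][S@:9](=O)[O:2][CH2:6]1` is a six-membered ring running C1, C5, C7, S9, O2, C6 and back to C1, with one carbon-carbon double bond, C5-C1. C1 carries the aryl group: a benzene ring with a methoxy group ortho to its bond to C1. C5 carries a methyl group. C6 and C7 are the two ring methylene carbons, C6 bonded to C1 and O2, C7 bonded to C5 and S9. S9 is bonded to C7 and O2 and also carries one unlabelled, doubly bonded oxygen; it is the stereocentre of the molecule. The aryl, methoxy and methyl groups stand outside the list of changes.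

The diene `[CH2:7]=[C:5](C)[C:1](=[CH2:6])c1ccccc1OC` has methylene ends at C6 and C7, with the aryl group on C1 and the methyl group on C5. The sulfur dioxide `O=[S:9]=[O:2]` is S9 with O2 and the unlabelled oxygen as its two oxygens. At the saddle point the reacting atoms form a ring of six atoms, and the transition state is endo.

The geometries come from B3LYP-D3(BJ)/def2-SVP; the barriers, electronic energies in the gas phase, count from the reactant at its lowest located minimum. The barrier of this step: 24.7 kcal/mol at M06-2X/def2-TZVP; 23.7 kcal/mol at ωB97M-V/def2-TZVP; the move, -1.0 kcal/mol. Eight of ten of the 105 steps of its class computed alike show a move between -1.0 kcal/mol and +0.3 kcal/mol, with a median of -0.4 kcal/mol: this step lies at the lower edge of that span. The class's median move, -0.4 kcal/mol, is small: what counts on a next step of this class computed alike is the allowance: the barrier at M06-2X/def2-TZVP with the median added came within 0.7 kcal/mol of the barrier at ωB97M-V/def2-TZVP in eight of ten or more of these steps. On this step itself 24.7 kcal/mol with the median added gives 24.3 kcal/mol, 0.6 kcal/mol from the 23.7 kcal/mol at ωB97M-V/def2-TZVP: within that allowance; with nothing added the two barriers lie 1.0 kcal/mol apart; this step is one of the 105 steps counted.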